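Start with what is on the page. `CC(=O)/[CH:9]=[N+:5](\C)[CH2-:8]` carries an acetyl group on C9 and only hydrogens on C8, with N5, bearing its methyl group, in the middle. The alkene `COC[CH:3]=[CH2:7]` carries a methoxymethyl group on C3 and only hydrogens on C7. So one end of each molecule has a substituent and the other end has none, and there are two ways to line those ends up.

Line up C9 with C7 and C8 with C3, and the reaction runs as `CC(=O)/[CH:9]=[N+:5](\C)[CH2-:8].COC[CH:3]=[CH2:7]>>COC[C@H:3]1[CH2:8][N:5](C)[C@@H:9](C(C)=O)[CH2:7]1`. Here C9-C7 forms and C8-C3 forms, and C7 stays between the two substituted carbons, C9 and C3: these are the substituted carbons apart paths. Line up C9 with C3 and C8 with C7, and it runs as `CC(=O)/[CH:9]=[N+:5](\C)[CH2-:8].COC[CH:3]=[CH2:7]>>COC[C@@H:3]1[C@H:9](C(C)=O)[N:5](C)[CH2:8][CH2:7]1`. Now C9-C3 forms and C8-C7 forms, and the two substituted carbons end up bonded to each other: these are the substituted carbons bonded paths. In every case the double bonds C3-C7 and N5-C9 drop to single bonds.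

Each pairing comes in two shapes: endo, where the methoxymethyl group points to the side of the dipole's middle atom, and exo, where it points away from it. That makes four paths from the same two molecules. The endo apart path ends in `COC[C@@H]1C[C@H](C(C)=O)N(C)C1`, the endo bonded path in `COC[C@H]1CCN(C)[C@H]1C(C)=O`, the exo apart path in `COC[C@H]1C[C@H](C(C)=O)N(C)C1` and the exo bonded path in `COC[C@@H]1CCN(C)[C@H]1C(C)=O`. Each product is a five-membered ring holding one nitrogen.

The forecaster reasoned that the bonded paths would put the acetyl and methoxymethyl groups on neighbouring ring carbons, and that this would cost energy in both the endo and the exo shape. The forecaster expected that both apart paths would have barriers below both bonded paths. It expected exo below endo in each pair, since the endo approach would stack the ether group over the dipole with nothing on the alkene to pay for it.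

Unless the sentence names something else, read every energy as electronic energy at ωB97M-V/def2-TZVP on geometries from B3LYP-D3(BJ)/def2-SVP in the gas phase and every barrier as measured from the separated molecules. The blind forecast that the barriers would rise in the order the exo substituted carbons apart path, the endo substituted carbons apart path, the exo substituted carbons bonded path and the endo substituted carbons bonded path does not hold: in rising order of the barrier in electronic energy above the separated molecules at ωB97M-V/def2-TZVP//B3LYP-D3(BJ)/def2-SVP in the gas phase: the exo substituted carbons bonded path, 1.6 kcal/mol, and the endo substituted carbons bonded path, 1.9 kcal/mol, about the same; the endo substituted carbons apart path, 3.3 kcal/mol, and the exo substituted carbons apart path, 3.5 kcal/mol, about the same.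

Next, the new bonds at the saddle points; bond orders are Wiberg bond orders in the IAO basis, at B3LYP-D3(BJ)/def2-SVP. Across the set, the transition state is early in all four paths. Take the endo side, where C9-C7 stands at 26% of its change in bond order at the transition state of the endo substituted carbons apart path, while C8-C3 stands at 34% of its change in bond order. With the other pairing on that side, C9-C3 stands at 24% of its change in bond order at the transition state of the endo substituted carbons bonded path, and C8-C7 stands at 33% of its change in bond order. On the exo side, C9-C7 stands at 26% of its change in bond order at the transition state of the exo substituted carbons apart path, and C8-C3 stands at 32% of its change in bond order. With the remaining pairing, C9-C3 stands at 21% of its change in bond order at the transition state of the exo substituted carbons bonded path, and C8-C7 stands at 33% of its change in bond order.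

Each saddle point also carries its own measure of how the two bonds share the work. The endo pair shows a synchronicity of 0.87 at the transition state of the endo substituted carbons apart path and a synchronicity of 0.84 at the transition state of the endo substituted carbons bonded path. The exo pair shows a synchronicity of 0.90 at the transition state of the exo substituted carbons apart path and a synchronicity of 0.79 at the transition state of the exo substituted carbons bonded path.

Now the gaps between the paths. Setting the two exo paths side by side, the barrier in electronic energy above the separated molecules at ωB97M-V/def2-TZVP//B3LYP-D3(BJ)/def2-SVP in the gas phase of the exo substituted carbons bonded path lies 1.9 kcal/mol below that of the exo substituted carbons apart path. Across the change of both shape and pairing, the barrier in electronic energy above the separated molecules at ωB97M-V/def2-TZVP//B3LYP-D3(BJ)/def2-SVP in the gas phase of the exo substituted carbons bonded path lies 1.7 kcal/mol below that of the endo substituted carbons apart path. The four paths together span a range of 1.9 kcal/mol between the lowest and the highest value of the barrier in electronic energy above the separated molecules at ωB97M-V/def2-TZVP//B3LYP-D3(BJ)/def2-SVP in the gas phase in the series. For the two bonded paths, the barrier in electronic energy above the separated molecules at ωB97M-V/def2-TZVP//B3LYP-D3(BJ)/def2-SVP in the gas phase of the exo substituted carbons bonded path and that of the endo substituted carbons bonded path lie 0.3 kcal/mol apart, which counts as about the same. The exo substituted carbons bonded path and the endo substituted carbons bonded path lie too close to name a winner.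

Turning to the products, in rising order of the reaction energy in electronic energy between the separate, relaxed molecules of the two sides at ωB97M-V/def2-TZVP//B3LYP-D3(BJ)/def2-SVP in the gas phase: the exo substituted carbons bonded path, -63.3 kcal/mol; the exo substituted carbons apart path, -62.1 kcal/mol, and the endo substituted carbons apart path, -61.7 kcal/mol, and the endo substituted carbons bonded path, -61.6 kcal/mol, about the same.

The method that produced the geometries has barrier figures of its own. For the endo pair it comes to a -0.6 kcal/mol barrier in electronic energy above the separated molecules at B3LYP-D3(BJ)/def2-SVP in the gas phase on the endo substituted carbons apart path and a -2.5 kcal/mol barrier in electronic energy above the separated molecules at B3LYP-D3(BJ)/def2-SVP in the gas phase on the endo substituted carbons bonded path. For the exo pair it comes to a 0.3 kcal/mol barrier in electronic energy above the separated molecules at B3LYP-D3(BJ)/def2-SVP in the gas phase on the exo substituted carbons apart path and a -3.0 kcal/mol barrier in electronic energy above the separated molecules at B3LYP-D3(BJ)/def2-SVP in the gas phase on the exo substituted carbons bonded path.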